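`O=[N+]([O-])[CH2:3]/[CH:5]=[CH:9]\[CH:8]=[CH2:7]`

H3-C3 breaks and H3-C7 forms. That is all the making and breaking there is. I start from `O=[N+]([O-])[CH2:3]/[CH:5]=[CH:9]\[CH:8]=[CH2:7]` and I want to arrive at `O=[N+]([O-])/[CH:3]=[CH:5]\[CH:9]=[CH:8]/[CH3:7]`.

Let me place the atoms. C3 carries the nitro group and H3. From C3 the chain runs C5, C9, C8, C7. C7 is the terminal methylene end. The hydrogen leaves one end of this five-carbon chain and lands on the other end.

Now the carbon skeleton. C3-C5 is drawn single in the reactant and rises to a double bond. C5-C9 is drawn double and drops to a single bond. C9-C8 is drawn single and rises to a double bond. C8-C7 is drawn double and drops to a single bond. The two double bonds each move one place along the chain, toward the nitro group. C7 ends as a methyl group. I commit to that: one hydrogen moves, four carbon-carbon bonds change their order, nothing else is touched.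

The saddle point and the minima on both sides were optimised at B3LYP-D3(BJ)/def2-SVP. Every other level is a single point on those geometries.

Here I need a convention for the energies: energies are given in electronic energy at B3LYP-D3(BJ)/def2-SVP in the gas phase, unless something else is named, and a barrier is counted from the reactant at its lowest located minimum.

What is open? How high is the barrier at the geometry's own level? How does the number differ when I go to each of the other levels? I take the shifts before the barriers, one level at a time.

I begin with the same method without its dispersion term: set against B3LYP-D3(BJ)/def2-SVP, B3LYP/def2-SVP//B3LYP-D3(BJ)/def2-SVP raises the barrier, counted from the reactant at its lowest located minimum, by 2.1 kcal/mol, both in electronic energy in the gas phase.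

Next level: set against B3LYP-D3(BJ)/def2-SVP, PBE0-D3(BJ)/def2-SVP//B3LYP-D3(BJ)/def2-SVP lowers the barrier, counted from the reactant at its lowest located minimum, by 1.8 kcal/mol, both in electronic energy in the gas phase.

Then the next one: set against B3LYP-D3(BJ)/def2-SVP, M06-2X/6-31G(d)//B3LYP-D3(BJ)/def2-SVP raises the barrier, counted from the reactant at its lowest located minimum, by 2.9 kcal/mol, both in electronic energy in the gas phase.

Two levels remain, and they share a method name. For the one with the geometry's own basis set, set against B3LYP-D3(BJ)/def2-SVP, ωB97X-D/def2-SVP//B3LYP-D3(BJ)/def2-SVP raises the barrier, counted from the reactant at its lowest located minimum, by 2.5 kcal/mol, both in electronic energy in the gas phase.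

For its partner, set against B3LYP-D3(BJ)/def2-SVP, ωB97X-D/6-311+G(d,p)//B3LYP-D3(BJ)/def2-SVP raises the barrier, counted from the reactant at its lowest located minimum, by 4.2 kcal/mol, both in electronic energy in the gas phase.

Now the barriers themselves, in the same order. For the hydrogen's move from C3 to C7 the optimisation level yields a 33.4 kcal/mol barrier in electronic energy above the reactant at its lowest located minimum at B3LYP-D3(BJ)/def2-SVP in the gas phase.

The single point that comes next has a 35.5 kcal/mol barrier in electronic energy above the reactant at its lowest located minimum at B3LYP/def2-SVP//B3LYP-D3(BJ)/def2-SVP in the gas phase.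

After it I note a 31.6 kcal/mol barrier in electronic energy above the reactant at its lowest located minimum at PBE0-D3(BJ)/def2-SVP//B3LYP-D3(BJ)/def2-SVP in the gas phase.

Then there is a 36.3 kcal/mol barrier in electronic energy above the reactant at its lowest located minimum at M06-2X/6-31G(d)//B3LYP-D3(BJ)/def2-SVP in the gas phase.

The fifth entry is a 35.9 kcal/mol barrier in electronic energy above the reactant at its lowest located minimum at ωB97X-D/def2-SVP//B3LYP-D3(BJ)/def2-SVP in the gas phase.

The sixth entry is a 37.6 kcal/mol barrier in electronic energy above the reactant at its lowest located minimum at ωB97X-D/6-311+G(d,p)//B3LYP-D3(BJ)/def2-SVP in the gas phase.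

What about the two sides of the step, reactant against product? At the geometry's own level the calculation finds a -3.0 kcal/mol reaction energy in electronic energy between the separate, relaxed molecules of the two sides at B3LYP-D3(BJ)/def2-SVP in the gas phase.

The second level in my order has a -2.9 kcal/mol reaction energy in electronic energy between the separate, relaxed molecules of the two sides at B3LYP/def2-SVP//B3LYP-D3(BJ)/def2-SVP in the gas phase.

The third has a -3.0 kcal/mol reaction energy in electronic energy between the separate, relaxed molecules of the two sides at PBE0-D3(BJ)/def2-SVP//B3LYP-D3(BJ)/def2-SVP in the gas phase.

The fourth has a -2.2 kcal/mol reaction energy in electronic energy between the separate, relaxed molecules of the two sides at M06-2X/6-31G(d)//B3LYP-D3(BJ)/def2-SVP in the gas phase.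

The fifth has a -1.8 kcal/mol reaction energy in electronic energy between the separate, relaxed molecules of the two sides at ωB97X-D/def2-SVP//B3LYP-D3(BJ)/def2-SVP in the gas phase.

I close the row with a -1.0 kcal/mol reaction energy in electronic energy between the separate, relaxed molecules of the two sides at ωB97X-D/6-311+G(d,p)//B3LYP-D3(BJ)/def2-SVP in the gas phase.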